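`c1ccc(O[C:6](/[CH:1]=[CH:2]\[CH:8]=[CH2:7])=[CH2:4])cc1>>c1ccc(O[C:6]2=[CH:1][CH:2]=[CH:8][CH2:7][CH2:4]2)cc1`

`c1cc([C:6](/[CH:1]=[CH:2]\[CH:8]=[CH2:7])=[CH2:4])ccn1>>c1cc([C:6]2=[CH:1][CH:2]=[CH:8][CH2:7][CH2:4]2)ccn1`

One class holds both reactions shown: taken from left to right as drawn, either one is a 6 pi electrocyclic ring closure.

The phenoxy member and the 4-pyridyl member share the same six-carbon core. On the left-hand side of each reaction stands an open triene, with its carbons in the order C4, C6, C1, C2, C8, C7 and double bonds between C4 and C6, C1 and C2, and C8 and C7. On the right-hand side of each stands a six-membered ring with two double bonds, a cyclohexadiene. The right-hand side has one new bond: C7-C4 forms and joins the two chain ends. No bond is gone outright. C6-C4, C2-C1 and C7-C8 each drop to a single bond, and C1-C6 and C8-C2 each rise to a double bond.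

The one group that changes sits on C6. The phenoxy member carries a phenoxy group there, joined through its oxygen. The 4-pyridyl member carries a 4-pyridyl group, joined through the ring carbon opposite the nitrogen. On both sides of each reaction the group stands directly on C6, an atom whose bonds change, and next to C4, an end of the new bond. On the right-hand side, C6 is a ring carbon in the C1-C6 double bond.

For both members the reaction energy is taken between the reactant and the product, each at its lowest located minimum, right-hand side less left-hand side; in the solvent model no structure is relaxed again: reactants and products stand as optimised in the gas phase; the level B3LYP-D3(BJ)/def2-SVP and electronic energy are common to the four reaction energies; reaction energies are ranked with their signs, the more negative being the lower, and not ranked at 1.0 kcal/mol or less apart.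

The reaction energies in the gas phase are -19.0 kcal/mol (the phenoxy member) and -22.1 kcal/mol (the 4-pyridyl member), so that the 4-pyridyl member lies 3.1 kcal/mol lower.

For the reaction energy in a conductor-like polarizable continuum model of toluene the calculation returns -18.9 kcal/mol for the phenoxy member and -22.1 kcal/mol for the 4-pyridyl member: the 4-pyridyl member is lower in reaction energy by 3.2 kcal/mol.

Subtracting the phenoxy member's reaction energy from the 4-pyridyl member's gives the energy of a formal exchange: the 4-pyridyl member's reaction forwards, the phenoxy member's backwards.

The phenoxy member's reaction energy shifts by +0.1 kcal/mol between the gas phase and the conductor-like model of toluene; the 4-pyridyl member's shifts by 0.0 kcal/mol; the difference reads -3.1 kcal/mol in the gas phase and -3.2 kcal/mol in the conductor-like model of toluene and so changes by 0.1 kcal/mol.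

Within the class (108 counted pairs from 88 reactions), this change of medium shifts a reaction energy by 0.2 kcal/mol and the difference within a pair by 0.1 kcal/mol, median sizes; in eight pairs out of ten the difference changes by at most 0.3 kcal/mol; a lower member can be named in the gas phase in 81 pairs: in the conductor-like model of toluene the same member is lower in 77, the other in none, and the call is too close in 4; that count includes this pair.

Looking ahead to the next pair of this class, the difference in the gas phase is kept as the estimate in the conductor-like model of toluene, with 0.3 kcal/mol either way covering eight cases out of ten; of the 81 ranked pairs the ranking survives in 77; the 0.1 kcal/mol of a difference compares with 0.2 kcal/mol for a reaction energy on its own: at least double; the accuracy of the continuum model is not what these counts test.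

Held against that rule, this pair's difference changes by 0.1 kcal/mol, within the rule's 0.3 kcal/mol; the ranking is the same both times: the 4-pyridyl member lies lower in the gas phase and in the conductor-like model of toluene.

How often such an estimate holds was counted on some computed cases of the class; for further cases it may hold less often.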